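In `C[S:6](C)=O.C[C:7](=[O:5])[O:8][OH:1]>>C[S:6](C)(=O)=[O:1].C[C:7]([OH:5])=[O:8]`, S6 of the sulfoxide bears two methyl groups and one oxygen, while C7 of the peracid carries a methyl group, the carbonyl oxygen O5 and the peroxy oxygen O8, with O1 and H1 at the end of that chain. As drawn, from left to right, this step is an oxidation of a sulfoxide to a sulfone by a peracid. The barrier is computed for the neutral sulfoxide and the neutral peracid in the gas phase, so it gives no rate, and this step alone does not show how a sulfoxide compares with its sulfide. Two bonds form and two break. O1-O8 breaks and S6-O1 forms, taking O1 from the peracid to sulfur. O1-H1 breaks and H1-O5 forms, and the hydrogen passes from O1 to the carbonyl oxygen. At C7, C7-O5 drops to a single bond and O8-C7 rises to a double bond. In the sulfone `C[S:6](C)(=O)=[O:1]`, S6 now bears O1 as its second oxygen, and the carboxylic acid `C[C:7](=[O:8])[OH:5]` has the former H1 on O5. On geometries from B3LYP-D3(BJ)/def2-SVP throughout: electronic energies in the gas phase, with barriers from the separated molecules. 20.8 kcal/mol at M06-2X/def2-TZVP, 17.8 kcal/mol at ωB97M-V/def2-TZVP: this step's barrier moves by -3.0 kcal/mol between the two. For that change the class's median is -3.4 kcal/mol over 44 steps computed alike; eight of ten lie between -3.8 kcal/mol and -3.1 kcal/mol; this step lies over the upper end of that span. The barrier at ωB97M-V/def2-TZVP of a next step computed alike is estimated by its barrier at M06-2X/def2-TZVP with the class's median added, give or take 0.4 kcal/mol: of the steps counted, eight of ten or more bear that out. If nothing is added, this step's barrier at M06-2X/def2-TZVP is 3.0 kcal/mol off the one at ωB97M-V/def2-TZVP; the class's median added gives a sum of 17.4 kcal/mol, 0.4 kcal/mol away: within the allowance; the allowance is the longer of the span's two sides from the median, so a step beyond the end nearer the median can still lie within the allowance. This step is one of the 44 steps counted.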